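`CC(C)(C)[C:6]1=[C:9](C)[CH2:5][S:3](=O)(=O)[CH2:7]1>>CC(C)(C)[C:6]([C:9](C)=[CH2:5])=[CH2:7].O=[S:3]=O`

`C[C:9]1=[C:6](F)[CH2:7][S:3](=O)(=O)[CH2:5]1>>C[C:9]([C:6](F)=[CH2:7])=[CH2:5].O=[S:3]=O`

As drawn, from left to right, either reaction is a cheletropic loss of sulfur dioxide from a 3-sulfolene to a diene.

One swap separates the two structures: C6 bears a tert-butyl group in the tert-butyl member and a fluorine atom in the fluoro member. Everything else in the drawing is shared. Each reactant is a five-membered ring of one sulfur and four carbons, with two oxygens doubly bonded to the sulfur. Going round the ring: S3, C5, C9, C6, C7, back to S3. C6 and C9 carry the ring double bond, C9 has a methyl group, and C5 and C7 are methylene carbons.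

Same bond changes in both members, so I'll note them once: C7-S3 breaks and C5-S3 breaks. Nothing new forms between separate atoms. C7-C6 rises to a double bond, C9-C5 rises to a double bond, and C6-C9 drops to a single bond.

Where the changed group sits: C6 keeps all its neighbours, but it is directly bonded to C7, one of the two carbons that loses its bond to S3.

Products: an open-chain diene with methylene ends at C5 and C7, plus sulfur dioxide, which takes S3 and its two oxygens.

The level and the medium stay the same throughout: B3LYP-D3(BJ)/def2-SVP, in the gas phase; a barrier means, for both members, the height above the reactant at its lowest located minimum; one set of geometries, from B3LYP-D3(BJ)/def2-SVP, serves both kinds of energy, and the harmonic frequencies come from there too; gaps of 1.0 kcal/mol or less are left uncalled; a free energy here means 298.15 K and an ideal gas at 1 atm for every molecule.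

In electronic energy one finds a barrier of 22.1 kcal/mol for the tert-butyl member and of 20.0 kcal/mol for the fluoro member; the gap is 2.1 kcal/mol, and the lower barrier is the fluoro member's.

The tert-butyl member's barrier stands at 20.5 kcal/mol and the fluoro member's at 16.3 kcal/mol in free energy: the two lie 4.2 kcal/mol apart, and the fluoro member has the lower barrier.

The change from electronic energy to free energy moves the tert-butyl member's barrier by -1.6 kcal/mol and the fluoro member's by -3.7 kcal/mol; with its sign, as the fluoro member's barrier less the tert-butyl member's, the gap reads -2.1 kcal/mol and then -4.2 kcal/mol: a move of 2.1 kcal/mol.

With 397 pairs of 293 reactions of this class counted, the same change of the kind of energy moves a barrier by 2.5 kcal/mol in the median and a pair's gap by 0.4 kcal/mol, sizes without sign; eight of ten gaps move by 1.2 kcal/mol or less; 225 of the pairs have a gap that is called in electronic energy: in free energy the order is kept in 179 of these, turned round in none and too close to call in 46; the count takes in this pair too.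

For a further pair of this class, the gap in free energy is estimated as the gap in electronic energy, plus or minus 1.2 kcal/mol in eight cases of ten; against a gap's 0.4 kcal/mol, a barrier's own median move is 2.5 kcal/mol: twice as much or more; what is counted is what the change of the kind of energy does to a pair's gap, not the error of the harmonic treatment.

For this pair the gap's move is 2.1 kcal/mol: beyond the 1.2 kcal/mol that covers eight cases of ten; the fluoro member has the lower barrier in electronic energy and in free energy alike: the order holds.

How often such an estimate holds was counted on some computed cases of the class; for further cases it may hold less often.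

Outside that comparison, on the same geometries, the more reliable ωB97M-V/def2-TZVP gives electronic barriers of 36.8 kcal/mol for the tert-butyl member and 33.9 kcal/mol for the fluoro member.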